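How high is the barrier for carrying the aryl-bearing nitrogen of this molecule around its amide bond? The structure in question is `C1(C)(C)NC(C)(C)CC(C1)[NH:4][C:6](=[O:2])[C:3](=[O:7])[NH:8][c:1]1c(cc(Cl)cc1)C(F)(F)F`. The step is a rotation about the bond from carbon to nitrogen in an N-aryl amide. The bond at issue joins C3, which carries O7, to N8, which carries H8 and the aryl carbon C1. Behind energies and geometries stands a neural network potential, OrbMol v2. On its other side C3 is bonded to a second carbonyl carbon, C6, which bears O2 and leads through N4 to a piperidine ring; each ring carbon beside the ring nitrogen carries a pair of methyl groups. The aryl ring holds a trifluoromethyl group on the carbon next to C1 and a chlorine atom on the carbon opposite C1.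

The drawing leaves several matters open. Which group lies on the side of O7 at each end of the motion? Does the aryl ring ride along rigidly, or does its own bond to N8 turn as well? What becomes of the contact between H8 and O2 on the neighbouring carbonyl? Does C3-N8 stretch at the top, and does N8 fold? Do the carbonyl groups stay in one plane about C6-C3?

The shape at the three points answers these in turn. The side of O7 is held by C1 at the start and by H8 at the end. Two angles trace the passage. The dihedral angle O7-C3-N8-H8 is about 180° at the start, 115° in the transition state and about 5° at the end. At the saddle point the dihedral angle O7-C3-N8-C1 comes to -116°; it is about 0° at the start and about -170° at the end. At the saddle point C1 and H8 straddle the carbonyl plane and lean away from O7. N8-C1 turns as well on the way. At the saddle point C3-N8 stands at 1.43 Å; it is 1.35 Å at the start and 1.36 Å at the end. At the saddle point the total of the bond angles around N8 comes to about 340°; it is 360° at the start and 360° at the end. C3-O7 stands at 1.20 Å at the saddle, against 1.22 Å at the start and 1.22 Å at the end. The neighbouring carbonyl enters through its oxygen. At the saddle point the distance H8···O2 stands at 2.7 Å; it is 2.1 Å at the start and 3.8 Å at the end. The twist about C6-C3 (zero when flat) is about 0° at the start, about 10° in the transition structure and about 15° at the end.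

Counting starts at the starting form, in gas-phase electronic energy, unless said otherwise. The passage to the top costs a climb of 21.1 kcal/mol in electronic energy to the saddle point, and it takes a free energy barrier of 20.5 kcal/mol at 298 K and one atmosphere (low modes after Grimme). The path started from a single starting conformer. From the far side the system then faces a barrier of 13.2 kcal/mol in electronic energy for the way back. The end lies 7.9 kcal/mol above the start in electronic energy. In free energy at 298 K, end minus start is 6.9 kcal/mol. OrbMol v2 aims to copy ωB97M-V with def2-TZVPD. One remark on the route finishes the account. Just one of the two paths over the top was calculated.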